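Student: In `COC(=O)C[N+:8](=[CH2:6])[O-:2].C1C[CH:1]=[CH:3]O1>>COC(=O)C[N:8]1[CH2:6][C@H:1]2CCO[C@H:3]2[O:2]1`, how far along is the transition state, and how high is the barrier?

Tutor: The forecaster's first thought on seeing the structures was that the ring oxygen on C3 would feed electrons into the double bond and make C1 the nucleophilic end. Let us name what stands on the page and then follow that thought. As drawn, from left to right, this step is a 1,3-dipolar cycloaddition of a nitrone to an alkene. Partner A is `[CH2:6]=[N+:8]([O-:2])CC(=O)OC`, which bears O2, C6 and N8, and partner B is `[CH:1]1=[CH:3]OCC1`, which bears C1 and C3. Partner A carries the ester arm on N8 and a methylene end at C6, while partner B is a ring with C1 and C3 as its double bond and the ring oxygen beside C3. Two bonds form, C6-C1 and O2-C3, so a new ring closes through O2, N8, C6, C1 and C3. In the same step C6-N8 drops to a single bond and C1-C3 drops to a single bond.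

Now back to the forecaster. It reasoned that C6 would pair with C1 because the main orbital interaction should lie there. The forecaster expected the O2-C3 distance at the transition state to stay clearly longer than the C6-C1 distance. The forecaster argued that a nitrone with an unsubstituted methylene end would be a reactive dipole, and it expected the step to be facile from the complex. The forecaster judged that the bonds would still be long at the transition state, and it concluded that the saddle point would be early.

With that in mind, we can take the saddle point as the calculation has it. It has a single imaginary frequency of 389i cm-1, and the path runs in one stage. Take the carbon-carbon contact, where the optimised structure has a C6-C1 distance of 2.19 Å at the transition state. The forecast of 2.20 Å for C6-C1 is 0.01 Å longer than the calculated value and counts as a hit. Then there is the contact at the oxygen, with an O2-C3 distance of 2.27 Å. The forecast of 2.48 Å for O2-C3 is 0.21 Å longer than the calculated value. For scale, take a C6-C1 distance of 1.55 Å at the product end of the path and an O2-C3 distance of 1.40 Å.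

For the next question we need a convention: charges are IAO charges and bond orders are Wiberg bond orders in the IAO basis, at B3LYP-D3(BJ)/def2-SVP. With that settled, how far have the new bonds come? C6-C1 stands at 38% of its change in bond order at the transition state, and O2-C3 stands at 26% of its change in bond order. On average the two forming bonds stand at 32% of their change in bond order. Among the older bonds the structure shows C6-N8 with a bond order of 1.38, C1-C3 with a bond order of 1.47 and N8-O2 with a bond order of 1.19. The same saddle point has a synchronicity of 0.81 at the transition state. On the look of the saddle point as a whole, the blind forecast that the transition state would be early holds: the saddle point is early.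

What about the electrons passing between the partners? Start with the frontier orbitals, where the calculation places the HOMO of partner B at -5.8 eV at B3LYP-D3(BJ)/def2-SVP and the LUMO of partner A at -0.7 eV at B3LYP-D3(BJ)/def2-SVP. The gap from the HOMO of partner B to the LUMO of partner A at B3LYP-D3(BJ)/def2-SVP, 5.1 eV, is smaller than the gap from the HOMO of partner A to the LUMO of partner B at B3LYP-D3(BJ)/def2-SVP, 6.9 eV. Charge is the next thing to ask about. Partner A has taken up 0.08 e of charge at the transition state, and partner B has given up 0.08 e of charge at the transition state.

That leaves the energy, the other part of your question. What follows is electronic energy at ωB97M-V/def2-TZVP on geometries from B3LYP-D3(BJ)/def2-SVP in the gas phase, with each barrier counted from the complex of the two partners, wherever nothing else is named. This step's numbers are for its endo transition state. Over the whole step the calculation arrives at a reaction energy that comes to -36.2 kcal/mol between the minima at the two ends of the path, in electronic energy at ωB97M-V/def2-TZVP//B3LYP-D3(BJ)/def2-SVP in the gas phase. You asked how high the climb is, and here the answer is a barrier that comes to 19.0 kcal/mol above the complex of the two partners, in electronic energy at ωB97M-V/def2-TZVP//B3LYP-D3(BJ)/def2-SVP in the gas phase. The blind forecast of 15.5 kcal/mol for the barrier in electronic energy above the complex of the two partners at ωB97M-V/def2-TZVP//B3LYP-D3(BJ)/def2-SVP in the gas phase lies 3.5 kcal/mol under the calculated value.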